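Notes to self on the reaction `C/[CH:7]=[N:5]\O.[OH:8][CH2:9][CH3:3]>>[O:8]=[CH2:9].C[CH:7]([NH:5]O)[CH3:3]`. Start with the drawings. The oxime `C/[CH:7]=[N:5]\O` carries a methyl group and one hydrogen on C7, and a hydroxyl group on N5. Ethanol, `[CH3:3][CH2:9][OH:8]`, has its hydroxyl hydrogen H8 on O8, O8 sits on the methylene carbon C9, and C9 bears the methyl carbon C3. The products are formaldehyde, `C=O`, and the hydroxylamine `CC(C)NO`.

Bookkeeping of the bonds: C3-C7 forms and H8-N5 forms. C9-C3 breaks and O8-H8 breaks. C9-O8 rises to a double bond, and C7-N5 drops to a single bond. The reacting atoms H8, O8, C9, C3, C7 and N5 close a ring of six atoms at the transition state.

What would one say with nothing but these drawings? The forecaster reasoned that cutting a saturated carbon-carbon bond and moving a methyl group between two carbons should cost a great deal, with no pi system to help the migrating carbon. It thought that the groups on N5 and C7 would offer no real help, and it expected the barrier to be very high. The forecaster judged the hydrogen transfer to be the easy motion, so the bond from oxygen to hydrogen should stretch ahead of the bond from hydrogen to nitrogen. The carbon shift was expected to come once the nitrogen had taken up the hydrogen. The forecaster inferred from this a transition state on the product side, and it pictured one saddle with two recognisable stages, hydrogen motion and then carbon motion.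

Now the path itself. Conventions, so I do not mix them up when I come back: barriers are counted from the complex of the two partners; unless something else is named they are given in electronic energy, in the gas phase, at B3LYP-D3(BJ)/def2-SVP; bond orders are Wiberg bond orders in the IAO basis and charges are IAO charges.

Where do the four bonds of the ring stand in the opening part of the stretch? In the calculation, at 25% of the stretch of the path in which the bonds change the electronic energy at B3LYP-D3(BJ)/def2-SVP in the gas phase is 39.4 kcal/mol above the complex of the two partners, with C3-C7 at 2.52 Å (bond order 0.03), H8-N5 at 1.51 Å (0.20), C9-C3 at 1.80 Å (0.94), O8-H8 at 0.99 Å (0.68).

Next thing to locate is the top. On the scale of the bond changes, the transition state comes at 56% of the stretch of the path in which the bonds change. On its position, the blind forecast that the transition state would be late holds: judged by how far the bond changes have come, the transition state is late.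

How high is the top? The path's own summit is a 75.0 kcal/mol barrier in electronic energy above the complex of the two partners at B3LYP-D3(BJ)/def2-SVP in the gas phase. A single-point energy on the same geometry gives an 81.4 kcal/mol barrier in electronic energy above the complex of the two partners at ωB97M-V/def2-TZVP//B3LYP-D3(BJ)/def2-SVP in the gas phase. For the height, the blind forecast of 70.0 kcal/mol for the barrier in electronic energy above the complex of the two partners at B3LYP-D3(BJ)/def2-SVP in the gas phase came out 5.0 kcal/mol too low.

Do hydrogen and carbon move one after the other? The sequence that the computed path settles is this: along the path O8-H8 changes before C3-C7. Regarding the two bonds to H8, the blind forecast that O8-H8 would change before H8-N5 along the path stays open: the calculation does not settle it. The forecast that the path would run in two stages does not hold: the path has a single stage.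

What is left to look at is the product end. The things to check there are the methyl carbon against both of its carbon neighbours, and the hydrogen against nitrogen and oxygen. On the computed path, at 98% of the stretch of the path in which the bonds change the electronic energy at B3LYP-D3(BJ)/def2-SVP in the gas phase is 40.2 kcal/mol above the complex of the two partners, with C3-C7 at 1.73 Å (bond order 0.92), H8-N5 at 1.02 Å (0.84), C9-C3 at 2.58 Å (0.05), O8-H8 at 1.71 Å (0.07).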